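As drawn in `Br[C:5]([CH:9]=[CH2:4])=[CH2:3].FC(F)(F)c1cccc(C[CH:2]=[O:6])c1>>FC(F)(F)c1cccc(C[C@H:2]2[CH2:3][C:5](Br)=[CH:9][CH2:4][O:6]2)c1`, the bromine sits on C5, an inner carbon of the diene, while the diene ends C3 and C4 carry hydrogens alone. The aldehyde carbon C2 bears a hydrogen and a methylene group. C3-C2 and C4-O6 form, and a six-membered ring closes. C2-O6 drops to a single bond, C3-C5 and C9-C4 each drop to a single bond, and C5-C9 rises to a double bond.

The second member differs in the aldehyde alone, with `COCC[CH:2]=[O:6]` in the place of `[O:6]=[CH:2]Cc1cccc(C(F)(F)F)c1`. The 3-(trifluoromethyl)phenyl group of one member gives way to the methoxymethyl group of the other. Either group hangs on the methylene attached to C2. It stands on no atom that gains or loses a bond, and that methylene separates it from C2.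

The forecaster reasoned that the aldehyde would act as the electron-poor partner. It expected that a group making C2 more electrophilic should ease the approach of C3. The forecaster argued that the substituted aryl ring would pull electron density from C2, and mistook the methoxymethyl oxygen for a weak donor through the chain, when through saturated carbons it is inductively electron-withdrawing. The aromatic ring should also gain dispersion contact with the diene in the endo approach, and the flexible chain should offer less of it. The forecaster concluded that the 3-(trifluoromethyl)phenyl member would have the lower barrier and judged the size of the gap.

The setting, unless another is named: electronic energy, ωB97M-V/def2-TZVP//B3LYP-D3(BJ)/def2-SVP, the gas phase, with a barrier measured from the separated molecules. The blind forecast that the 3-(trifluoromethyl)phenyl member would have the lower barrier holds: the barrier in electronic energy above the separated molecules at ωB97M-V/def2-TZVP//B3LYP-D3(BJ)/def2-SVP in the gas phase for the methoxymethyl member, 24.7 kcal/mol, is higher than that for the 3-(trifluoromethyl)phenyl member, 23.2 kcal/mol. On the size of the gap, the blind forecast of 1.5 kcal/mol for the gap by which the 3-(trifluoromethyl)phenyl member would lie below the other, both barriers taken in electronic energy above the separated molecules at ωB97M-V/def2-TZVP//B3LYP-D3(BJ)/def2-SVP in the gas phase, came out exactly right, which counts as a hit. In the calculation, the barrier in electronic energy above the separated molecules at ωB97M-V/def2-TZVP//B3LYP-D3(BJ)/def2-SVP in the gas phase of the 3-(trifluoromethyl)phenyl member lies 1.5 kcal/mol below that of the methoxymethyl member.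

At each transition state the reacting atoms form a ring of six atoms, and the shape is endo. The bond to ask about is C3-C2, at the carbon that carries the methylene, and then C4-O6. By bond order is meant the Wiberg bond order in the IAO basis, at B3LYP-D3(BJ)/def2-SVP. Set side by side, the two members are about the same in the mean share of their change in bond order that the two forming bonds have made, the share of its change in bond order that C3-C2 has made, the share of its change in bond order that C4-O6 has made and the synchronicity, all at the transition state. Along the path, the transition state is central in both members. Where the step ends, the reaction energy in electronic energy between the separate, relaxed molecules of the two sides at ωB97M-V/def2-TZVP//B3LYP-D3(BJ)/def2-SVP in the gas phase for the methoxymethyl member, -29.8 kcal/mol, and that for the 3-(trifluoromethyl)phenyl member, -30.2 kcal/mol, are about the same. Finally, the barrier in electronic energy above the separated molecules at B3LYP-D3(BJ)/def2-SVP in the gas phase for the methoxymethyl member, 19.5 kcal/mol, is higher than that for the 3-(trifluoromethyl)phenyl member, 16.9 kcal/mol.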